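`O=[c:6]1[o:4][n:7][c:2](-[c:3]2ccc(Oc3ccccc3)nc2)[o:9]1`

The question is which bonds change in this step, between which atoms, and how high its barrier is. A pyridine ring sits on C2 through its carbon C3, and a carbonyl oxygen outside the ring sits on C6, as the reaction drawn shows: `O=[c:6]1[o:4][n:7][c:2](-[c:3]2ccc(Oc3ccccc3)nc2)[o:9]1>>O=[C:6]=[O:4].c1ccc(Oc2cc[c:3]([N:7]=[C:2]=[O:9])cn2)cc1`. As drawn, from left to right, this step is a loss of carbon dioxide from a dioxazolone to an isocyanate (the Lossen type).

The reactant holds a five-membered ring, and its atoms run C6, O4, N7, C2, O9 and back to C6. C6 is the carbonyl carbon of that ring and bears the two ring oxygens O4 and O9. O4 is bonded to the ring nitrogen N7, and O9 is bonded to C2. As drawn, C2 bears a double bond to N7. The phenoxy group stands on the pyridine carbon para to C3, next to the pyridine nitrogen. The pyridine nitrogen and the phenoxy oxygen take part in none of the drawn changes.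

Three bonds break in this step: C3-C2, N7-O4 and C6-O9. One bond forms: C3-N7, so the pyridine ring is attached at N7 in the product and no longer at C2. C2-O9 rises to a double bond, and O4-C6 rises to a double bond. The five-membered ring is gone from the products. C6 now bears two double bonds to oxygen, one of them to O4, in carbon dioxide. N7 now bears C3, and C2 now bears O9 through a double bond, which gives the isocyanate group on the pyridine ring.

Gas phase, electronic energies, barriers from the reactant at its lowest located minimum; the geometries come from B3LYP-D3(BJ)/def2-SVP. From B3LYP-D3(BJ)/def2-SVP to B3LYP-D3(BJ)/def2-TZVP this step's barrier goes from 41.4 kcal/mol to 37.0 kcal/mol: by -4.4 kcal/mol. The class's own record, 132 steps computed alike: a median move of -3.9 kcal/mol, eight of ten from -4.5 kcal/mol to -3.1 kcal/mol: this step lies inside that span. What to allow for on a next step of this class computed alike: 0.8 kcal/mol around the barrier at B3LYP-D3(BJ)/def2-SVP with the class's median added, as in eight of ten or more of these steps. For this step too the sum came within the allowance: 37.5 kcal/mol, 0.5 kcal/mol from its barrier at B3LYP-D3(BJ)/def2-TZVP. B3LYP-D3(BJ)/def2-TZVP puts this step's barrier too low: on the same geometries ωB97M-V/def2-TZVP gives 44.3 kcal/mol.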